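`CN(C)C(=O)[C@@H:4]([CH3:9])[N+:2](C)(C)[O-:3]`

A: Start with the bonds. H9-O3 forms, while H9-C9 breaks and C4-N2 breaks. C9-C4 rises to a double bond. The reactant is `CN(C)C(=O)[C@@H:4]([CH3:9])[N+:2](C)(C)[O-:3]`, an amine oxide whose negatively charged O3 is bonded to the positively charged N2.

B: Trace the connectivity for me. How does O3 reach H9?

A: O3 is bonded to N2, N2 to C4, C4 to C9, and C9 carries H9. The hydrogen passes from C9 to O3 within one molecule.

B: And what leaves?

A: N2 departs with O3 and H9 as `CN(C)O`. What remains is `[CH2:9]=[CH:4]C(=O)N(C)C`, where C4 still holds the dimethylamide group.

B: C4 is a stereocentre in the reactant. What becomes of it?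

A: In the product C4 is an alkene carbon, so the drawn stereocentre is gone.

B: What shape does the saddle point have?

A: In the optimised transition state, the amide carbonyl group is s-cis to the forming C9-C4 double bond.

B: Then the open questions. How high is the barrier, and how does the number differ when other levels are applied to the same optimised structures? Does the reaction energy differ as well?

A: A convention before any number: unless something else is named, an energy here is an electronic energy at B3LYP-D3(BJ)/def2-SVP in the gas phase, and a barrier is counted from the reactant at its lowest located minimum. For this elimination the calculation finds a barrier in electronic energy above the reactant at its lowest located minimum at B3LYP-D3(BJ)/def2-SVP in the gas phase that comes to 17.5 kcal/mol.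

B: And the two sides of the equation?

A: Reactant and the two products are separated by a 10.6 kcal/mol reaction energy in electronic energy between the separate, relaxed molecules of the two sides at B3LYP-D3(BJ)/def2-SVP in the gas phase.

B: Now the single points, one level at a time.

A: The next level yields a barrier in electronic energy above the reactant at its lowest located minimum at M06-2X/def2-TZVP//B3LYP-D3(BJ)/def2-SVP in the gas phase that comes to 29.0 kcal/mol. As for the shift, going from B3LYP-D3(BJ)/def2-SVP to M06-2X/def2-TZVP//B3LYP-D3(BJ)/def2-SVP, in electronic energy in the gas phase, raises the barrier, counted from the reactant at its lowest located minimum, by 11.5 kcal/mol.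

B: Its reaction energy?

A: There we have a 9.9 kcal/mol reaction energy in electronic energy between the separate, relaxed molecules of the two sides at M06-2X/def2-TZVP//B3LYP-D3(BJ)/def2-SVP in the gas phase.

B: And the remaining level?

A: Here the computed result is a barrier in electronic energy above the reactant at its lowest located minimum at ωB97X-D/6-311+G(d,p)//B3LYP-D3(BJ)/def2-SVP in the gas phase that comes to 26.1 kcal/mol. Against the geometry's own level, going from B3LYP-D3(BJ)/def2-SVP to ωB97X-D/6-311+G(d,p)//B3LYP-D3(BJ)/def2-SVP, in electronic energy in the gas phase, raises the barrier, counted from the reactant at its lowest located minimum, by 8.6 kcal/mol.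

B: Close with the reaction energy there.

A: It comes out as a 9.6 kcal/mol reaction energy in electronic energy between the separate, relaxed molecules of the two sides at ωB97X-D/6-311+G(d,p)//B3LYP-D3(BJ)/def2-SVP in the gas phase.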